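The forecaster had the structures in front of it, along with the bonds that change, the level and the medium, and it had no number from the calculation. With its labels, the reaction is `F[C:6]([CH:8]=[CH2:2])=[CH2:9].N#Cc1cccc([CH:1]=[O:5])c1>>N#Cc1cccc([C@H:1]2[CH2:9][C:6](F)=[CH:8][CH2:2][O:5]2)c1`.

The step drawn here, read from left to right, is a hetero-Diels-Alder reaction of a diene with a heterodienophile.

Which molecule brings what? Partner A is `[CH2:2]=[CH:8][C:6](=[CH2:9])F`, which bears C2, C6, C8 and C9, and partner B is `N#Cc1cccc([CH:1]=[O:5])c1`, which bears C1 and O5. Partner A carries the fluorine on C6, and C9 and C2 are its two methylene ends. Partner B carries its aldehyde carbon C1 on a benzene ring, with the cyano group in the meta position. C9-C1 and C2-O5 are the two bonds that form, and O5 ends up in a six-membered ring with C1, C9, C6, C8 and C2. In the drawn product, C1-O5 drops to a single bond, as do C9-C6 and C8-C2, and C6-C8 rises to a double bond.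

What could be reasoned from this alone? The forecaster reasoned that the cyano group would make C1 electrophilic. It reasoned that the fluorine on C6 would enrich C9 through lone-pair donation. The forecaster expected C9 to attack C1, and it expected C2-O5 to stay the longer of the two forming bonds. The forecaster judged that a diene only modestly activated and a simple aldehyde would keep the barrier up. The forecaster concluded from one advanced and one early bond that the transition state would be central.

How high is the barrier? The setting, unless another is named: electronic energy, ωB97M-V/def2-TZVP//B3LYP-D3(BJ)/def2-SVP, the gas phase, with a barrier measured from the separated molecules. A first figure from the geometry method is an 18.0 kcal/mol barrier in electronic energy above the separated molecules at B3LYP-D3(BJ)/def2-SVP in the gas phase. The figure for the comparison comes to a 22.8 kcal/mol barrier in electronic energy above the separated molecules at ωB97M-V/def2-TZVP//B3LYP-D3(BJ)/def2-SVP in the gas phase. The blind forecast of 26.0 kcal/mol for the barrier in electronic energy above the separated molecules at ωB97M-V/def2-TZVP//B3LYP-D3(BJ)/def2-SVP in the gas phase turned out 3.2 kcal/mol too high.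

What does the whole step deliver? The calculation arrives at a -25.1 kcal/mol reaction energy in electronic energy between the separate, relaxed molecules of the two sides at ωB97M-V/def2-TZVP//B3LYP-D3(BJ)/def2-SVP in the gas phase.

What does reaching the transition state cost each partner? The electronic distortion energy of partner B at B3LYP-D3(BJ)/def2-SVP in the gas phase, 12.9 kcal/mol, is smaller than that of partner A, 28.5 kcal/mol. Set against these costs stands an electronic interaction energy of -23.5 kcal/mol between the two distorted partners at the transition state at B3LYP-D3(BJ)/def2-SVP in the gas phase.

Which way does charge move between the partners? The frontier orbitals come first, and the gap from the HOMO of partner A to the LUMO of partner B at B3LYP-D3(BJ)/def2-SVP, 4.1 eV, is smaller than the gap from the HOMO of partner B to the LUMO of partner A at B3LYP-D3(BJ)/def2-SVP, 6.3 eV. Charges are IAO charges and bond orders are Wiberg bond orders in the IAO basis, at B3LYP-D3(BJ)/def2-SVP. On the charges themselves, partner A has given up 0.22 e of charge at the transition state, and partner B has taken up 0.22 e of charge at the transition state.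

How far apart are the reacting atoms at the saddle point? On this endo path, the reacting atoms form a ring of six atoms there. The optimised structure has C9-C1 at 2.06 Å at the transition state. The forecast of 2.05 Å for C9-C1 turned out 0.01 Å too short, which counts as a hit. The second forming bond stands as C2-O5 at 1.98 Å. The forecast of 2.35 Å for C2-O5 turned out 0.37 Å too long. The closed ring has C9-C1 at 1.53 Å at the product end of the path and C2-O5 at 1.42 Å.

How far have the bonds come in order? The saddle point holds C9-C1 with a bond order of 0.47 at the transition state and C2-O5 with a bond order of 0.39. Along the carbon chain of partner A, the structure has C6-C8 with a bond order of 1.38, C9-C6 with a bond order of 1.35 and C8-C2 with a bond order of 1.45. The carbonyl group of partner B shows C1-O5 with a bond order of 1.40. C9-C1 has covered 47% of the way to its product bond order, and C2-O5 has covered 40% of the way to its product bond order. The two forming bonds have made 44% of their change in bond order on average, with a synchronicity of 0.92 at the transition state. The blind forecast that the transition state would be central holds: this is a central transition state.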